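The forecaster's first thought starts from the drawing: `c1ccc(O/[CH:4]=[CH:8]/[CH:5]=[CH2:9])cc1.C[C:3]#[C:1]C#N>>C[C:3]1=[C:1](C#N)[CH2:9][CH:5]=[CH:8][C@H:4]1Oc1ccccc1`. The forecaster pictured one transition state closing a ring on the triple bond.

As drawn, from left to right, this step is a Diels-Alder reaction with an alkyne as the dienophile.

Partner A is `[CH2:9]=[CH:5]/[CH:8]=[CH:4]/Oc1ccccc1`, which bears C4, C5, C8 and C9, and partner B is `C[C:3]#[C:1]C#N`, which bears C1 and C3.

I read the drawing for myself. C4 carries the phenoxy oxygen. C1 carries the cyano group, and C3 carries the methyl group. C9-C1 forms. C4-C3 forms. C5-C8 rises to a double bond, C9-C5 and C8-C4 drop to single bonds, and C1-C3 drops from a triple to a double bond. The product ring has six atoms.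

Now I follow the forecaster's reasoning, step by step. The forecaster reasoned that the oxygen on C4 would raise the occupied frontier orbital of partner A. It reasoned that the cyano group on C1 would lower the empty orbital of partner B. The forecaster judged the pairing of C9 with C1 and C4 with C3 to be the less matched one, so the barrier should sit somewhat above that of a well-matched case. It expected an alkyne to be less reactive than an alkene. It also expected a further cost for bringing two molecules together. From these points it reasoned toward one value for the barrier.

Next come the bonds. The forecaster reasoned that C9-C1 would be the shorter bond at the transition state. It expected C4-C3 to stay longer, joining two substituted carbons. The forecaster expected the step to be strongly exergonic. It concluded that the transition state would be early, with both new bonds still long.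

I turn to the calculation and take one question at a time. The orbitals come first. Partner A has the HOMO of partner A at -5.8 eV at B3LYP-D3(BJ)/def2-SVP, and partner B has the LUMO of partner B at -1.2 eV at B3LYP-D3(BJ)/def2-SVP. The gap from the HOMO of partner A to the LUMO of partner B at B3LYP-D3(BJ)/def2-SVP, 4.6 eV, is smaller than the gap from the HOMO of partner B to the LUMO of partner A at B3LYP-D3(BJ)/def2-SVP, 7.0 eV.

Now the climb. What follows is free energy (harmonic, 1 atm) at ωB97M-V/def2-TZVP on geometries from B3LYP-D3(BJ)/def2-SVP in the gas phase, with each barrier counted from the separated molecules, wherever nothing else is named. The calculation opens with a barrier that comes to 15.9 kcal/mol above the separated molecules, in electronic energy at B3LYP-D3(BJ)/def2-SVP in the gas phase. I move to free energy: with the saddle point and the minima on both sides kept as optimised at B3LYP-D3(BJ)/def2-SVP, the barrier in free energy (harmonic, 1 atm) above the separated molecules in the gas phase comes to 29.8 kcal/mol at B3LYP-D3(BJ)/def2-SVP, 33.6 kcal/mol at M06-2X/6-311+G(d,p), 30.6 kcal/mol at PBE0-D3(BJ)/def2-TZVP, 33.9 kcal/mol at ωB97X-D/def2-SVP and 35.3 kcal/mol at ωB97M-V/def2-TZVP. The blind forecast of 27.0 kcal/mol for the barrier in free energy (harmonic, 1 atm) above the separated molecules at ωB97M-V/def2-TZVP//B3LYP-D3(BJ)/def2-SVP in the gas phase came out 8.3 kcal/mol too low.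

What does the climb pay for? The electronic distortion energy of partner A at B3LYP-D3(BJ)/def2-SVP in the gas phase, 16.6 kcal/mol, and that of partner B, 16.6 kcal/mol, are about the same. Against that stands an electronic interaction energy of -17.2 kcal/mol between the two distorted partners at the transition state at B3LYP-D3(BJ)/def2-SVP in the gas phase.

Now the saddle point itself. I take the two forming bonds one at a time. The optimised structure has a C9-C1 distance of 2.30 Å at the transition state. The forecast of 2.15 Å for C9-C1 came out 0.15 Å too short, which counts as a hit. I go to the second bond, and the same structure has a C4-C3 distance of 2.30 Å. The forecast of 2.35 Å for C4-C3 came out 0.05 Å too long, which counts as a hit. The path ends with a C9-C1 distance of 1.51 Å at the product end of the path and a C4-C3 distance of 1.51 Å.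

Bond orders are what I need next. The charges are IAO charges and the bond orders are of Wiberg's kind, in the IAO basis, at B3LYP-D3(BJ)/def2-SVP. The transition state has a C9-C1 bond order of 0.28 at the transition state and a C4-C3 bond order of 0.28. Inside partner A, I find a C5-C8 bond order of 1.35, a C9-C5 bond order of 1.56 and a C8-C4 bond order of 1.46. Partner B carries a C1-C3 bond order of 2.30.

How far along is the step at this point? The two forming bonds have made 28% of their change in bond order on average. The blind forecast that the transition state would be early holds: this is an early transition state.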